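On the left of `[CH:6](=[CH2:1])CN(C(=O)Nc1ccc(C)cc1)c1c(CC)sc([c:4]1)C(C)(C)C>>[CH2:1][C@H:6]1[c:4]2c(sc(CC)c2N(C1)C(=O)Nc1ccc(C)cc1)C(C)(C)C`, C4 is a thiophene carbon with an open valence, flanked by a ring carbon bearing a tert-butyl group and a ring carbon bearing nitrogen. That nitrogen also carries a urea group and an allyl arm. The urea group ends in a para-methylphenyl ring. Next to the nitrogen-bearing carbon stands a further ring carbon with an ethyl group. In the allyl arm, C6 is the internal alkene carbon and C1 the terminal methylene. C6-C4 forms and C1-C6 becomes a single bond, and the open valence stands on C1 in the product. The step is a closure of a five-membered ring by an aryl radical onto an allyl group.

The forecaster reasoned that such a radical should be very reactive and that forming the new carbon-carbon bond should release much energy. It expected an early transition state with a long forming bond. The forecaster argued that the splayed outer bonds of a five-membered ring should hold the nitrogen away from the radical lobe on C4. The allyl arm and the urea group should have to reorganise to bring the alkene over C4. The tert-butyl group should also press on the approaching C6. These effects were expected to add to the barrier. The forecaster reasoned that the tether should restrain the length of the forming bond.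

The origin of both energies and geometries is the neural network potential OrbMol v2. Gas-phase electronic energy is meant, measured from the path's first minimum. The reactant has C1-C6 at 1.32 Å at the path's reactant end. The saddle point shows a C6-C4 distance of 2.23 Å at the transition state, beside a C1-C6 length of 1.35 Å at the saddle. The guess of 2.25 Å for C6-C4 ended up 0.02 Å too long. The product has C6-C4 at 1.53 Å at the path's product end, beside C1-C6 measuring 1.48 Å at the product end. For the height of the saddle point, the computation yields a barrier that comes to 5.6 kcal/mol. The blind forecast of 8.0 kcal/mol for the barrier came out 2.4 kcal/mol too high. The balance of the step is a -28.1 kcal/mol reaction energy from start to end of the path. The barrier comes from a single starting conformer. The potential mimics ωB97M-V/def2-TZVPD.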